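`Br[C:9]#[N+:1][O-:5].O=[N+]([O-])/[CH:7]=[CH:6]/C1CC1`

Look at the ring before anything else. The reacting atoms close a ring of five: C9, N1 and O5 from one partner, C7 and C6 from the other. Here is the whole change with its labels: `Br[C:9]#[N+:1][O-:5].O=[N+]([O-])/[CH:7]=[CH:6]/C1CC1>>O=[N+]([O-])[C@H:7]1[O:5][N:1]=[C:9](Br)[C@@H:6]1C1CC1`.

What do you have in hand? One partner is `Br[C:9]#[N+:1][O-:5]`, a chain of three reacting atoms with bromine on C9, a formal positive charge on N1 and a formal negative charge on O5. The other partner is `O=[N+]([O-])/[CH:7]=[CH:6]/C1CC1`, an alkene in which C7 carries the nitro group and C6 carries the cyclopropyl ring. The product is `O=[N+]([O-])[C@H:7]1[O:5][N:1]=[C:9](Br)[C@@H:6]1C1CC1`. Read its ring round: C7 is joined to O5, O5 to N1, N1 to C9, C9 to C6, and C6 back to C7.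

Which bonds must change? Two bonds form. C9-C6 is a new bond between two carbon atoms, and O5-C7 is a new bond between oxygen and carbon. Inside the partners, the drawing shows C9-N1 going from a triple bond to a double bond, while C6-C7 drops to a single bond.

Now the open questions, and you keep them open until the path speaks. How many stages does the path have? Where on it does the transition state lie? How high is the barrier? How do the two new bonds stand at the top, and how do they stand on the product side?

Two conventions are needed. For the energies, the level is B3LYP-D3(BJ)/def2-SVP in the gas phase and the energies are given in electronic energy, unless something else is named; a barrier is counted from the complex of the two partners. For the bonds, by bond order is meant the Wiberg bond order in the IAO basis.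

Start with the stages: the path has a single stage. That leaves you one saddle point to find. Where is it? Watch the two gaps that have to close, the one between C9 and C6 and the one between O5 and C7, and you find that at 31% of the stretch of the path in which the bonds change the electronic energy at B3LYP-D3(BJ)/def2-SVP in the gas phase is 12.7 kcal/mol above the complex of the two partners, with C9-C6 at 2.18 Å (bond order 0.30), O5-C7 at 2.32 Å (0.20). What does that position mean for the character of the saddle point? Judged by how far the bond changes have come, the transition state is early.

How high is the climb, then? On the path's own surface the calculation finds a 12.7 kcal/mol barrier in electronic energy above the complex of the two partners at B3LYP-D3(BJ)/def2-SVP in the gas phase. A single-point energy on the same geometries yields a 15.6 kcal/mol barrier in electronic energy above the complex of the two partners at ωB97M-V/def2-TZVP//B3LYP-D3(BJ)/def2-SVP in the gas phase.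

You can also ask each new bond when it passes the middle of its own change. For the carbon-carbon bond, C9-C6 reaches half of its change at 43% of the stretch of the path in which the bonds change. For the oxygen-carbon bond, O5-C7 reaches half of its change at 58% of that stretch.

Now walk on past the saddle point toward the five-membered ring of the product. Keep your eyes on the same two distances and on the energy relative to the starting complex. What do you see on the product side? There, at 75% of the stretch of the path in which the bonds change the electronic energy at B3LYP-D3(BJ)/def2-SVP in the gas phase is 12.4 kcal/mol below the complex of the two partners, with C9-C6 at 1.65 Å (bond order 0.88), O5-C7 at 1.86 Å (0.69).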